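`FC(F)(F)c1cccc([N:6]=[N+:8]=[N-:1])c1.N#C[C:7](C#N)=[CH2:9]`

Before any numbers, look at what each reacting atom carries. In the azide, N6 holds the aryl ring, and that ring has a trifluoromethyl group meta to the nitrogen. N8 is the middle nitrogen and N1 is the bare end of the chain. In the alkene, C7 carries two cyano groups and C9 is a methylene end. The step as drawn is `FC(F)(F)c1cccc([N:6]=[N+:8]=[N-:1])c1.N#C[C:7](C#N)=[CH2:9]>>N#C[C:7]1(C#N)[N:6](c2cccc(C(F)(F)F)c2)[N:8]=[N:1][CH2:9]1`. As drawn, from left to right, this step is a 1,3-dipolar cycloaddition of an azide to an alkene. Two new bonds are needed: N6-C7 forms and N1-C9 forms. The five-membered ring of the product holds C7, N6, N8, N1 and C9, and in that ring C7-C9 and N6-N8 each drop to a single bond.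

How high is the climb to the saddle point? And how far does the answer move with the kind of energy, the level of theory and the surroundings? The setting, unless another is named: electronic energy, ωB97M-V/def2-TZVP//B3LYP-D3(BJ)/def2-SVP, the gas phase, with a barrier measured from the separated molecules. The calculation finds a barrier that comes to 18.3 kcal/mol in electronic energy above the separated molecules at ωB97M-V/def2-TZVP//B3LYP-D3(BJ)/def2-SVP in the gas phase.

Zero-point energy is the vibrational energy that a molecule keeps even at absolute zero. Adding that term to the same saddle point and the same partners yields a barrier that comes to 19.0 kcal/mol in electronic energy with zero-point energy above the separated molecules at ωB97M-V/def2-TZVP//B3LYP-D3(BJ)/def2-SVP in the gas phase. Enthalpy brings a barrier that comes to 18.7 kcal/mol in enthalpy above the separated molecules at ωB97M-V/def2-TZVP//B3LYP-D3(BJ)/def2-SVP in the gas phase. The step of going to free energy gives a barrier that comes to 31.3 kcal/mol in free energy (harmonic, 1 atm) above the separated molecules at ωB97M-V/def2-TZVP//B3LYP-D3(BJ)/def2-SVP in the gas phase. Another treatment of the low modes gives a barrier that comes to 32.6 kcal/mol in free energy (low modes after Grimme, 1 atm) above the separated molecules at ωB97M-V/def2-TZVP//B3LYP-D3(BJ)/def2-SVP in the gas phase. The standard state is the remaining choice, and with it the step shows a barrier that comes to 29.4 kcal/mol in free energy (harmonic, 1 M) above the separated molecules at ωB97M-V/def2-TZVP//B3LYP-D3(BJ)/def2-SVP in the gas phase and a barrier that comes to 30.7 kcal/mol in free energy (low modes after Grimme, 1 M) above the separated molecules at ωB97M-V/def2-TZVP//B3LYP-D3(BJ)/def2-SVP in the gas phase.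

What happens if the structures stay put and only the method for the energy is swapped? One set of structures, the saddle point and the minima on both sides as optimised at B3LYP-D3(BJ)/def2-SVP, gives a barrier in electronic energy above the separated molecules in the gas phase of 11.3 kcal/mol at B3LYP-D3(BJ)/def2-SVP, 9.6 kcal/mol at B3LYP-D3(BJ)/6-31G(d), 15.5 kcal/mol at M06-2X/6-31G(d), 15.9 kcal/mol at ωB97X-D/def2-SVP and 18.3 kcal/mol at ωB97M-V/def2-TZVP. Each of these can be held against the level that made the geometry. From B3LYP-D3(BJ)/def2-SVP to B3LYP-D3(BJ)/6-31G(d)//B3LYP-D3(BJ)/def2-SVP the barrier, counted from the separated molecules, falls by 1.7 kcal/mol; both barriers are in electronic energy in the gas phase. In the second comparison, from B3LYP-D3(BJ)/def2-SVP to M06-2X/6-31G(d)//B3LYP-D3(BJ)/def2-SVP the barrier, counted from the separated molecules, rises by 4.2 kcal/mol; both barriers are in electronic energy in the gas phase. In the third, from B3LYP-D3(BJ)/def2-SVP to ωB97X-D/def2-SVP//B3LYP-D3(BJ)/def2-SVP the barrier, counted from the separated molecules, rises by 4.6 kcal/mol; both barriers are in electronic energy in the gas phase.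

What do the surroundings do to the saddle point? At B3LYP-D3(BJ)/def2-SVP, in electronic energy, a conductor-like polarizable continuum model of acetonitrile in place of the gas phase moves the barrier, counted from the separated molecules, by 1.0 kcal/mol: the two values count as about the same. With the second model of that solvent, at B3LYP-D3(BJ)/def2-SVP, in electronic energy, the SMD (solvation model based on density) continuum model of acetonitrile in place of the gas phase moves the barrier, counted from the separated molecules, by 0.3 kcal/mol: the two values count as about the same. For the other solvent, at B3LYP-D3(BJ)/def2-SVP, in electronic energy, a conductor-like polarizable continuum model of toluene in place of the gas phase moves the barrier, counted from the separated molecules, by 0.5 kcal/mol: the two values count as about the same. The second model of it gives this: at B3LYP-D3(BJ)/def2-SVP, in electronic energy, the SMD (solvation model based on density) continuum model of toluene in place of the gas phase moves the barrier, counted from the separated molecules, by 0.3 kcal/mol: the two values count as about the same.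

Where does the step lead once the ring is closed? The step shows a -14.8 kcal/mol reaction energy in electronic energy between the minima at the two ends of the path at ωB97M-V/def2-TZVP//B3LYP-D3(BJ)/def2-SVP in the gas phase. The geometry's own level gives a -9.0 kcal/mol reaction energy in electronic energy between the minima at the two ends of the path at B3LYP-D3(BJ)/def2-SVP in the gas phase.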